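`C=[CH:8][CH2:1]C[C:7](=O)[NH:9]C`

Four bonds change in this step: C1-C7 forms, N9-C8 forms, C1-C8 breaks and N9-C7 breaks. The reactant `C=[CH:8][CH2:1]C[C:7](=O)[NH:9]C` is an open chain. C7 is the carbonyl carbon of the amide group and carries N9, which in turn bears a methyl group and a hydrogen. One methylene group separates C7 from C1, and C1 is bonded to C8, the inner carbon of the terminal vinyl group. When C1 is joined to C7, these two atoms and the methylene carbon between them make up a ring of three carbons, the ketone `O=[C:7]1C[CH2:1]1`. The vinyl group, released from C1, is taken up by N9 and leaves as `C=[CH:8][NH:9]C`. One molecule thus becomes two. At the saddle point the four reacting atoms C1, C7, N9 and C8 form a ring of four atoms, around which the partners are exchanged.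

The saddle point and the minima on both sides of it were optimised at B3LYP-D3(BJ)/def2-SVP in the gas phase; every other level enters as a single point on those geometries. How high is the barrier for such an exchange? How much does the number move when the level is changed? As for the convention, what follows is electronic energy at B3LYP-D3(BJ)/def2-SVP in the gas phase wherever nothing else is named, with each barrier counted from the minimum at the reactant end of the path.

The shifts come before the barriers. The dispersion term is taken by itself: at B3LYP-D3(BJ)/def2-SVP, in electronic energy, the D3(BJ) dispersion term lowers the barrier, counted from the minimum at the reactant end of the path, by 2.6 kcal/mol. Next comes the change of level away from that of the geometries. The calculation gives that going from B3LYP-D3(BJ)/def2-SVP to M06-2X/def2-TZVP//B3LYP-D3(BJ)/def2-SVP, in electronic energy in the gas phase, moves the barrier, counted from the minimum at the reactant end of the path, by 0.8 kcal/mol, which counts as about the same. For the remaining level, going from B3LYP-D3(BJ)/def2-SVP to ωB97M-V/def2-TZVP//B3LYP-D3(BJ)/def2-SVP, in electronic energy in the gas phase, raises the barrier, counted from the minimum at the reactant end of the path, by 2.4 kcal/mol.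

The barriers themselves can now be set side by side: with the saddle point and the minima on both sides kept as optimised at B3LYP-D3(BJ)/def2-SVP, the barrier in electronic energy above the minimum at the reactant end of the path in the gas phase comes to 96.4 kcal/mol at B3LYP-D3(BJ)/def2-SVP, 99.0 kcal/mol at B3LYP/def2-SVP, 97.2 kcal/mol at M06-2X/def2-TZVP and 98.8 kcal/mol at ωB97M-V/def2-TZVP.

What do the two products cost relative to the chain? At the level of the geometries the calculation gives a reaction energy of 52.1 kcal/mol in electronic energy between the minima at the two ends of the path at B3LYP-D3(BJ)/def2-SVP in the gas phase. With the dispersion term left out it gives a reaction energy of 51.0 kcal/mol in electronic energy between the minima at the two ends of the path at B3LYP/def2-SVP//B3LYP-D3(BJ)/def2-SVP in the gas phase. The next single points yield a reaction energy of 50.2 kcal/mol in electronic energy between the minima at the two ends of the path at M06-2X/def2-TZVP//B3LYP-D3(BJ)/def2-SVP in the gas phase. The remaining set of single points yields a reaction energy of 52.0 kcal/mol in electronic energy between the minima at the two ends of the path at ωB97M-V/def2-TZVP//B3LYP-D3(BJ)/def2-SVP in the gas phase.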